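Given `c1(O[C@@H](c2ccc(cc2)Cl)[C:7](=O)[O-:2])c(cc(cc1)Cl)C1CCCCC1.[CH3:6][Br:5]>>C1CCCC(c2c(ccc(Cl)c2)O[C@H]([C:7](=O)[O:2][CH3:6])c2ccc(Cl)cc2)C1.[Br-:5]`, the forecaster pictured O2 attacking the methyl carbon C6 from the back, with bromide leaving on the opposite side. The step is a halide displacement at carbon by a carboxylate. As drawn, the substrate is a carboxylate whose carbon C7 bears O2 and another oxygen, and C7 is joined to a stereocentre carrying an aryloxy oxygen and a chlorophenyl ring. The aryl ring of that ether carries a chlorine and a cyclohexyl ring, and the bromomethane is C6 bonded to Br5. O2-C6 forms and C6-Br5 breaks.

The forecaster reasoned that the charge shared between two oxygens would make this a weaker nucleophile than hydroxide or an alkoxide. It argued that the aryloxy and chlorophenyl groups would draw charge away from the carboxylate and make it less basic than a simple alkyl carboxylate. The forecaster judged that the large polarizable framework would also stabilize the anion. The forecaster assumed that the groups around the stereocentre would lie away from C6 and add only a small cost there. The forecaster concluded that a weaker nucleophile would raise the barrier over that of such stronger nucleophiles. The forecaster expected a strongly exothermic step because a strong ester carbon-oxygen bond would replace a weak carbon-bromine bond. Bromide should also be a stable, diffuse anion. The forecaster inferred that the transition state would lie toward the reactants. C6-Br5 should be stretched beyond its reactant length, and O2-C6 should stay long beyond its final length.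

Behind the coordinates and energies stands OrbMol v2 (a neural network potential). Counting starts at the complex of both partners, in gas-phase free energy (low modes after Grimme, 298 K, 1 atm), if nothing else is said. This step has a barrier of 16.3 kcal/mol. The blind guess of 14.0 kcal/mol for the barrier lay 2.3 kcal/mol too low. The path started from a single initial conformer.

Now the bonds at the saddle point. GFN2-xTB provided the Wiberg bond orders and the charges. The saddle point shows a bond order of 0.32 for O2-C6 at the saddle point and a bond order of 0.58 for C6-Br5. The optimised structure also has a bond order of 1.43 for C7-O2. Between the partners, the substrate has given up charge at the transition state, and the bromomethane has taken up charge at the saddle point. The ester product has an O2-C6 length of 1.45 Å in the path's last minimum, and the transition state has O2-C6 at 2.00 Å at the saddle point. The forecast of 2.02 Å for O2-C6 was 0.02 Å too long. On the reactant side the bromomethane has C6-Br5 of length 1.96 Å in the path's first minimum, and the transition state has C6-Br5 of length 2.41 Å at the saddle. The forecast of 2.32 Å for C6-Br5 was 0.09 Å too short. The potential imitates ωB97M-V with def2-TZVPD.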